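Which bonds change in the step `FC(F)(F)/[C:2]([CH:9]=[CH2:4])=[CH:5]\CCC/[CH:7]=[CH:6]/C(F)(F)F>>FC(F)(F)[C:2]1=[CH:9][CH2:4][C@H:6](C(F)(F)F)[C@H:7]2CCC[C@H:5]12`, and what does the calculation give for its barrier?

The step drawn here, read from left to right, is an intramolecular Diels-Alder reaction.

A trifluoromethyl group sits on C2, and another sits on C6. C2 also carries a vinyl group made up of C9 and C4, with C4 as its methylene end. A double bond joins C2 to C5, and C5 bears one hydrogen and a chain of three methylene groups. That chain ends on C7, and a double bond joins C7 to C6. C7 bears one hydrogen besides the chain, and C6 bears one hydrogen besides its trifluoromethyl group. Across the C2-C5 double bond, the chain stands cis to the trifluoromethyl group on C2. Across the C6-C7 double bond, the chain and the trifluoromethyl group on C6 stand trans to each other. The one molecule therefore holds both reacting units: C4, C9, C2 and C5 make up the diene, and C6 and C7 make up the dienophile, linked through the chain.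

Two bonds form, C4-C6 and C5-C7. C4-C9 drops to a single bond, C2-C5 drops to a single bond, C6-C7 drops to a single bond, and C9-C2 rises to a double bond. The product has a new six-membered ring of C2, C9, C4, C6, C7 and C5, with its one double bond between C2 and C9. A five-membered ring, made up of C5, C7 and the three methylene groups, is fused to it along the new C5-C7 bond. C4 is now a ring methylene group, and C5, C6 and C7 are stereocentres as drawn.

Gas phase, electronic energies, barriers from the reactant at its lowest located minimum; the geometries come from B3LYP-D3(BJ)/def2-SVP.

From B3LYP-D3(BJ)/def2-SVP to ωB97M-V/def2-TZVP this step's barrier goes from 18.3 kcal/mol to 22.7 kcal/mol: by +4.4 kcal/mol.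

In its class, 329 steps computed alike, the same change comes to +5.0 kcal/mol in the median and to between +4.1 kcal/mol and +6.1 kcal/mol in eight of ten: this step lies inside that span.

For a next step of this class computed alike: add the class's median to the barrier at B3LYP-D3(BJ)/def2-SVP and allow for 1.1 kcal/mol: so near the sum came to the barrier at ωB97M-V/def2-TZVP in eight of ten or more of these steps.

Tried on this step: 23.3 kcal/mol expected, 22.7 kcal/mol found at ωB97M-V/def2-TZVP: off by 0.6 kcal/mol, inside the allowance.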